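Which bonds are gone, which are new, and what stands at the reacting atoms in the step `CC(C)(C(F)(F)F)[c:9]1[n:5][s:4][c:2](=O)[o:7]1>>CC(C)(C(F)(F)F)[C:9]#[N+:5][S-:4].O=[C:2]=[O:7]`?

Ring carbon C9 carries a saturated carbon that bears two methyl groups and a trifluoromethyl group, and ring carbon C2 carries a carbonyl oxygen outside the ring.

As drawn, from left to right, this step is a loss of carbon dioxide from a 1,3,4-oxathiazol-2-one to a nitrile sulfide.

The reactant `CC(C)([c:9]1[n:5][s:4][c:2](=O)[o:7]1)C(F)(F)F` is a neutral five-membered ring. Its ring atoms stand in the sequence C9, N5, S4, C2, O7, with O7 joined back to C9. Two bonds break: C9-O7 and S4-C2. Both lie in the ring, and the one molecule comes apart into two. No pair of atoms that is apart in the reactant is bonded on the product side; what is new lies in the order of bonds that are already there. One product, `CC(C)([C:9]#[N+:5][S-:4])C(F)(F)F`, is an open chain in which C9-N5 is a triple bond and S4 is terminal, bonded to N5 alone. N5 carries a formal positive charge and S4 a formal negative charge. The other product is `O=[C:2]=[O:7]`, carbon dioxide, where C2-O7 rises to a double bond beside the carbonyl oxygen on C2.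

Reaction energies are differences between the separate, relaxed molecules of the two sides; all energies are electronic energies in the gas phase; the two levels differ in how the energy is computed, not in the structures: the geometries are those of B3LYP-D3(BJ)/def2-SVP. From B3LYP-D3(BJ)/def2-SVP to ωB97M-V/def2-TZVP this step's reaction energy goes from 16.5 kcal/mol to 22.8 kcal/mol: a shift of +6.3 kcal/mol. In this class, with 261 steps counted, the median shift is +7.5 kcal/mol, with eight of ten between +6.1 kcal/mol and +9.0 kcal/mol; this step is among those counted and lies inside that span. Given a further step of the class, add 7.5 kcal/mol to its reaction energy at B3LYP-D3(BJ)/def2-SVP to estimate the one at ωB97M-V/def2-TZVP, usually to within 1.5 kcal/mol, that span's farthest reach from its median; the margin tells how well the one level can stand in for the other in this class, not how accurate either is. Applied to this step, the rule turns 16.5 kcal/mol into 24.0 kcal/mol (plus 7.5 kcal/mol), where ωB97M-V/def2-TZVP gives 22.8 kcal/mol, 1.2 kcal/mol away, inside the margin.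

How often such an estimate holds was counted on some computed cases of the class; for further cases it may hold less often.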